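The bonds to be made and broken are read from the drawing: `N#C[C:8](=[CH2:7])[CH-:9][N+:6]#[C:2]c1ccoc1>>N#C[C:8]1=[CH:9][N:6]=[C:2](c2ccoc2)[CH2:7]1`. One bond forms, C2-C7, and no bond breaks outright.

As drawn, from left to right, this step is a 1,5-electrocyclisation of a C-vinyl nitrile ylide.

What else has to change? C8-C7 drops to a single bond and C9-C8 rises to a double bond. C2-N6 is drawn triple in the reactant and double in the product. The formal minus on C9 and the formal plus on N6 are both gone from the drawn product. That product holds a five-membered ring.

Which groups stand near the reacting atoms? The cyano group sits on C8, and a furan ring sits on C2. C7 is a methylene end that carries only hydrogen besides C8.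

How close have the two ends of the new bond come at the saddle point? The optimised structure has C2-C7 at 2.44 Å at the transition state, against C2-C7 at 1.51 Å at the product end of the path.

How far along is that bond? Bond orders are Wiberg bond orders in the IAO basis and charges are IAO charges, at B3LYP-D3(BJ)/def2-SVP. The calculation finds a bond order of 0.33 for C2-C7 at the transition state. C2-C7 stands at 25% of its change in bond order. In terms of position on the path, this is an early transition state.

And the bonds of the open chain at that point? Between the carbon atoms, the saddle point holds a bond order of 1.28 for C9-C8 at the transition state and a bond order of 1.49 for C8-C7. Around the nitrogen, it holds a bond order of 1.84 for C2-N6 and a bond order of 1.42 for C9-N6.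

Does charge pass between the two ends of the new bond? The calculation places -0.02 e on C2 at the reactant end of the path and 0.04 e on C2 at the transition state. At the other end it places -0.28 e on C7 at the reactant end of the path and -0.31 e on C7 at the transition state.

Does an intermediate interrupt the ring closure? The path runs in one stage.

How high is the saddle point, and where does the step end? The level is ωB97M-V/def2-TZVP//B3LYP-D3(BJ)/def2-SVP in the gas phase, the energies are given in free energy (low modes after Grimme, 1 M) and a barrier is counted from the reactant at its lowest located minimum, unless something else is named. The climb comes out as a barrier that comes to 9.2 kcal/mol in free energy (low modes after Grimme, 1 M) above the reactant at its lowest located minimum at ωB97M-V/def2-TZVP//B3LYP-D3(BJ)/def2-SVP in the gas phase. The step closes with a -49.1 kcal/mol reaction energy in free energy (low modes after Grimme, 1 M) between the reactant and the product, each at its lowest located minimum at ωB97M-V/def2-TZVP//B3LYP-D3(BJ)/def2-SVP in the gas phase.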